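We begin with the ring of five reacting atoms at the saddle point, and we write the step beside it on the board: `C[C:4](C)=[N+:3]=[N-:8].COC(=O)CC[C:9]#[CH:6]>>COC(=O)CC[C:9]1=[CH:6][N:8]=[N:3][C:4]1(C)C`. Going round that ring we meet C4, N3, N8, C6 and C9. In the left-hand molecule, C4 carries two methyl groups and is doubly bonded to N3, which is doubly bonded in turn to the terminal N8. N3 bears the formal positive charge and N8 the formal negative one. The other molecule ends in the triple bond C9-C6. C6 carries a hydrogen, and C9 carries a chain of two methylene groups that leads to the methyl ester group.

The step drawn here, read from left to right, is a 1,3-dipolar cycloaddition of a diazo compound to an alkyne.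

Reading the drawing, we see two bonds form: C4-C9 and N8-C6. C4-N3 drops to a single bond, and C9-C6 is drawn as a double bond on the right.

The saddle point and the minima on both sides are optimised at B3LYP-D3(BJ)/def2-SVP, and the energies at M06-2X/6-311+G(d,p) and ωB97M-V/def2-TZVP are single points on those structures. Two questions stay open on the board. How high does the saddle point stand above the separated molecules at each level? And how far apart are those numbers from level to level?

What follows is electronic energy at B3LYP-D3(BJ)/def2-SVP in the gas phase, with each barrier counted from the separated molecules, wherever nothing else is named. For the climb from the two molecules to the saddle point, the calculation gives a barrier of 9.6 kcal/mol in electronic energy above the separated molecules at B3LYP-D3(BJ)/def2-SVP in the gas phase. Now we keep the structures and change the level. The first single point yields a barrier of 12.5 kcal/mol in electronic energy above the separated molecules at M06-2X/6-311+G(d,p)//B3LYP-D3(BJ)/def2-SVP in the gas phase. The second single point yields a barrier of 12.9 kcal/mol in electronic energy above the separated molecules at ωB97M-V/def2-TZVP//B3LYP-D3(BJ)/def2-SVP in the gas phase.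

Now the reaction energies, in the same order of levels. The calculation puts the whole step at a -57.3 kcal/mol reaction energy in electronic energy between the separate, relaxed molecules of the two sides at B3LYP-D3(BJ)/def2-SVP in the gas phase. The first single point brings a -58.2 kcal/mol reaction energy in electronic energy between the separate, relaxed molecules of the two sides at M06-2X/6-311+G(d,p)//B3LYP-D3(BJ)/def2-SVP in the gas phase. The second brings a -60.5 kcal/mol reaction energy in electronic energy between the separate, relaxed molecules of the two sides at ωB97M-V/def2-TZVP//B3LYP-D3(BJ)/def2-SVP in the gas phase.

We return to the saddle point and hold each single-point barrier against the barrier at the level of the geometry. With B3LYP-D3(BJ)/def2-SVP as the reference, M06-2X/6-311+G(d,p)//B3LYP-D3(BJ)/def2-SVP gives a barrier, counted from the separated molecules, that is 2.9 kcal/mol higher, in electronic energy in the gas phase. With B3LYP-D3(BJ)/def2-SVP as the reference, ωB97M-V/def2-TZVP//B3LYP-D3(BJ)/def2-SVP gives a barrier, counted from the separated molecules, that is 3.3 kcal/mol higher, in electronic energy in the gas phase.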